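I look at the drawing. `C1[C@@H]([C@](S[C@H]1n1cnc2c(=O)[nH]c(N)nc21)(CO)[C:4]#[CH:7])O.c1(ccc(cc1)[N:9]=[N+:8]=[N-:6])OC>>[n:6]1[n:8][n:9](-c2ccc(OC)cc2)[cH:7][c:4]1[C@]1(CO)S[C@H](C[C@@H]1O)n1c2nc(N)[nH]c(c2nc1)=O`

I read the substrate. C4 and C7 are joined by a triple bond, and C7 carries a hydrogen. C4 sits on a ring carbon that also carries a hydroxymethyl group and a sulfur atom. That sulfur closes a five-membered ring, and the ring also carries a hydroxyl group and a fused bicyclic base.

I read the anisyl azide. Its benzene ring has a methoxy group opposite the azide group. The azide runs N9, N8, N6, with N9 on the ring and N6 at the open tip.

I read the product. It holds a new five-membered ring of three nitrogens and two carbons. I count two new bonds: C7-N9 forms and C4-N6 forms. The aryl group stays on N9, the hydrogen stays on C7, and the sulfur ring stays on C4.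

The drawing shows a cycloaddition of an azide to a terminal alkyne that gives the 1,4-triazole.

Now the forecast. The forecaster was given the structures, the bonds that change, the method and what was asked, but no number. The forecaster argued that the sulfur and oxygen neighbours near the alkyne would withdraw only weakly. It reasoned that the alkyne should be hardly more electrophilic than a simple alkyl alkyne. The forecaster thought the methoxy group would do little for a partner of this kind. In the forecaster's view the main cost would be bending both partners out of linearity and partly breaking their pi systems. The forecaster judged that this cost would fix the barrier.

Then the two distances. The forecaster reasoned that N6 would be unhindered and, mistakenly, that it would carry the larger share of negative charge, which in an aryl azide sits on the substituted nitrogen. It expected N6 to come close to C4. The forecaster mistakenly thought N9 would be less nucleophilic, though this substituted nitrogen is the azide's nucleophilic end. It reasoned that the aryl group on N9 would resist approach. The forecaster expected C7-N9 to be the longer of the two forming bonds at the transition state.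

I move to the calculation. The energies and structures were produced by OrbMol v2, which is a neural network potential. The potential approximates ωB97M-V with def2-TZVPD. Geometries and energies both carry a correction from a small network trained on similar steps at the potential's target DFT level. I need an energy now, and the measure is gas-phase electronic energy, from the complex of both partners.

I take the height of the step, and the computation finds a barrier that comes to 27.0 kcal/mol. The blind guess of 23.0 kcal/mol for the barrier ended up 4.0 kcal/mol too low. The barrier is counted from a single arrangement and conformer of the partners, and a lower one may exist.

For the step as a whole I write down a -69.4 kcal/mol reaction energy from one end of the path to the other.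

I check the product next. It shows C7-N9 of length 1.35 Å at the product end and a C4-N6 distance of 1.36 Å at the product end.

Now the saddle point itself. GFN2-xTB gave the Wiberg bond orders and the charges. The two forming bonds appear there as C7-N9 with a bond order of 0.24 at the saddle point and C4-N6 with a bond order of 0.23. The bonds inherited from the partners appear as C7-C4 with a bond order of 2.58 and N8-N6 with a bond order of 2.06.

I finish with the distances. The computed structure shows C7-N9 measuring 2.12 Å at the saddle. The forecast of 2.20 Å for C7-N9 proved 0.08 Å too long. The bond to the internal alkyne carbon stands at a C4-N6 distance of 2.22 Å in the transition state. The forecast of 2.10 Å for C4-N6 ended up 0.12 Å too short. The drawing leaves out a hydrogen bond from a hydroxyl hydrogen to N6, present at the end.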